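`CC(C)(C)[C@@H:8]1[CH:1]=[CH:4][CH2:2][S:3]1(=O)=O>>CC(C)(C)/[CH:8]=[CH:1]/[CH:4]=[CH2:2].O=[S:3]=O`

`CC(C)O[C@@H:8]1[CH:1]=[CH:4][CH2:2][S:3]1(=O)=O>>CC(C)O/[CH:8]=[CH:1]/[CH:4]=[CH2:2].O=[S:3]=O`

The two reactions shown share their class: either one, taken from left to right as drawn, is a cheletropic loss of sulfur dioxide from a 3-sulfolene to a diene.

The single change between the two structures is the group on C8: the tert-butyl member carries a tert-butyl group there, bonded through its quaternary carbon, and the isopropoxy member carries an isopropoxy group, bonded through its oxygen atom. On the left-hand side of each reaction stands one molecule, a five-membered ring of C8, C1, C4, C2 and S3, with a double bond between C1 and C4 and two oxygen atoms on S3. On the right-hand side stand two molecules: sulfur dioxide, which contains S3, and an open-chain diene with the carbon chain C8, C1, C4, C2. The same bonds change in both reactions. C8-S3 breaks and C2-S3 breaks, so S3 has no bond to carbon on the right-hand side. C8-C1 rises to a double bond, C4-C2 rises to a double bond, and C1-C4 drops to a single bond. The changed group sits directly on C8 on both sides. On the left-hand side, C8 is the ring carbon whose bond to S3 breaks; on the right-hand side, C8 is a terminal carbon of the diene, double-bonded to C1.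

At neither level is a structure relaxed again: reactants and products stand as optimised at B3LYP-D3(BJ)/def2-SVP; right-hand side less left-hand side, taken between the separate, relaxed molecules of the two sides: that is either member's reaction energy; two reaction energies within 1.0 kcal/mol of each other are too close to call; otherwise the more negative one is named as the lower; only the level changes; the reaction energies stay electronic and in the gas phase. For the reaction energy at M06-2X/def2-TZVP the calculation returns 15.4 kcal/mol for the tert-butyl member and 10.0 kcal/mol for the isopropoxy member, so that the isopropoxy member lies 5.4 kcal/mol lower. The tert-butyl member's reaction energy at ωB97M-V/def2-TZVP amounts to 16.0 kcal/mol, the isopropoxy member's to 10.8 kcal/mol; the difference comes to 5.2 kcal/mol, and the lower value belongs to the isopropoxy member. The isopropoxy member's reaction energy less the tert-butyl member's equals the energy of an exchange on paper, in which the isopropoxy member's reaction runs forwards and the tert-butyl member's backwards. The tert-butyl member's reaction energy shifts by +0.6 kcal/mol between M06-2X/def2-TZVP and ωB97M-V/def2-TZVP; the isopropoxy member's shifts by +0.8 kcal/mol; that takes the difference from -5.4 kcal/mol to -5.2 kcal/mol: a change of 0.2 kcal/mol. For this class the count runs over 438 pairs, which draw on 294 reactions: the median shift of a reaction energy is 0.9 kcal/mol in size, the median change of a difference 0.2 kcal/mol; eight in ten differences change by 0.5 kcal/mol or less; of 333 pairs with a lower member at M06-2X/def2-TZVP, that member is still the lower at ωB97M-V/def2-TZVP in 314, the other one in none, and the call is too close in 19; this pair is one of the pairs counted for the class. Looking ahead to the next pair of this class, estimate the difference at ωB97M-V/def2-TZVP by the one at M06-2X/def2-TZVP; eight times out of ten the two lie within 0.5 kcal/mol; the ranking is kept in 314 of 333 ranked pairs; single reaction energies are shifted at least twice as much, 0.9 kcal/mol against 0.2 kcal/mol in the median; agreement between the two settings is counted; the accuracy of either level is a separate matter. This pair: a change of 0.2 kcal/mol in the difference, within the 0.5 kcal/mol that covers eight pairs in ten; at M06-2X/def2-TZVP as at ωB97M-V/def2-TZVP, the lower reaction energy belongs to the isopropoxy member.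

How often such an estimate holds was counted on some computed cases of the class; for further cases it may hold less often.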